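Note to self, start from the drawing: `[BH3-:1][NH3+:8].CCC[N:5]=[CH2:2]>>[BH2:1][NH2:8].CCC[NH:5][CH3:2]`. As drawn, from left to right, this step is a transfer of two hydrogens from an amine borane to an imine. Now the groups on the reacting atoms. In `[BH3-:1][NH3+:8]`, B1 and N8 are bonded to each other; B1 bears three hydrogens, H1 among them, and a formal minus charge, while N8 bears three hydrogens, H8 among them, and a formal plus charge. In `[CH2:2]=[N:5]CCC`, C2 is a methylene end, double-bonded to N5, and N5 bears a propyl group. Two bonds break: B1-H1 and H8-N8. Two bonds form: H1-C2 and H8-N5. C2-N5 drops to a single bond. In the secondary amine `CCC[NH:5][CH3:2]`, C2 now bears three hydrogens and N5 bears the former H8; in `[BH2:1][NH2:8]`, B1 and N8 each bear two hydrogens and no formal charge. One level throughout, B3LYP-D3(BJ)/def2-SVP, gas phase, geometries and harmonic frequencies included; in this class two molecules meet at the saddle point; each barrier is taken from the separated molecules. The energy that vibrations keep at absolute zero, the zero-point energy, differs between starting point and saddle point: that difference is added to the electronic barrier. With zero-point energy the barrier of this step reads 2.7 kcal/mol, in electronic energy 4.2 kcal/mol: they differ by the correction, -1.5 kcal/mol. The class is counted over 78 steps: their median correction is -1.3 kcal/mol, and four in five of them fall between -1.9 kcal/mol and -0.8 kcal/mol; the step told here lies inside that range. With only the electronic barrier of a further step in hand: take off 1.3 kcal/mol, keep 0.6 kcal/mol as margin; at least four of five counted steps lay inside. Here: 4.2 kcal/mol less 1.3 kcal/mol leaves 2.9 kcal/mol, against 2.7 kcal/mol computed: 0.2 kcal/mol apart, inside the margin. On the same geometries the more reliable ωB97M-V/def2-TZVP gives this step an electronic barrier of 12.0 kcal/mol.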